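`CC(C)/[CH:3]=[S+:8]/[O-:5].C1CC1[CH:6]=[CH2:7]>>CC(C)[C@@H:3]1[S:8][O:5][CH2:7][C@H:6]1C1CC1`

`CC(C)/[CH:3]=[S+:8]/[O-:5].CC(C)O[CH:6]=[CH2:7]>>CC(C)O[C@H:6]1[C@H:3](C(C)C)[S:8][O:5][CH2:7]1`

The two reactions shown share their class: either one, taken from left to right as drawn, is a 1,3-dipolar cycloaddition of a sulfine (a thiocarbonyl oxide) to an alkene.

The single change between the two structures lies on C6: the cyclopropyl member has a cyclopropyl group there, attached through a ring carbon, and the isopropoxy member has an isopropoxy group, attached through its oxygen. On the left-hand side of each reaction stand two molecules. One is the same sulfine in both members, with C3 carrying an isopropyl group and a hydrogen, C3 double-bonded to S8, a formal positive charge on S8 and a formal negative charge on O5. The other is the alkene, with C6 double-bonded to the methylene end C7. On the right-hand side stands one molecule, a five-membered ring running C3, S8, O5, C7, C6 and back to C3, with the formal charges gone. Two bonds form, C3-C6 and O5-C7. C3-S8 drops to a single bond, and so does C6-C7. The changed group sits on an atom whose bonds change: on the left-hand side on the alkene carbon C6, on the right-hand side on the ring carbon C6, which holds the new bond to C3.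

Structures are not part of the comparison: reactants and products are those of B3LYP-D3(BJ)/def2-SVP, and so are the harmonic frequencies; lower means more negative or less positive, and a lower member is named only where the two differ by more than 1.0 kcal/mol; either member's reaction energy is a difference between the separate, relaxed molecules of the two sides: right-hand side less left-hand side; neither the level nor the medium changes: each number is a reaction energy at B3LYP-D3(BJ)/def2-SVP in the gas phase; in the zero-point-corrected energy each molecule's electronic energy is raised by the zero-point energy of its harmonic vibrations. For the reaction energy in electronic energy the calculation returns -43.5 kcal/mol for the cyclopropyl member and -39.6 kcal/mol for the isopropoxy member; the difference comes to 3.9 kcal/mol, and the lower value belongs to the cyclopropyl member. In the zero-point-corrected energy the reaction energy of the cyclopropyl member is -38.5 kcal/mol and that of the isopropoxy member -35.2 kcal/mol: a difference of 3.3 kcal/mol, and the cyclopropyl member lies lower. Subtracting the cyclopropyl member's reaction energy from the isopropoxy member's gives the energy of a formal exchange: the isopropoxy member's reaction forwards, the cyclopropyl member's backwards. From electronic energy to the zero-point-corrected energy, +5.0 kcal/mol is the shift of the cyclopropyl member's reaction energy and +4.4 kcal/mol that of the isopropoxy member's: the difference goes from +3.9 kcal/mol to +3.3 kcal/mol, a change of 0.6 kcal/mol. In this class, where 480 pairs of 376 reactions are counted, the median shift of a reaction energy is 4.8 kcal/mol in size, the median change of a difference 0.2 kcal/mol; eight in ten differences change by 0.4 kcal/mol or less; for the 374 pairs that can be ranked in electronic energy, the ranking in the zero-point-corrected energy is the same in 360, reversed in none and too close to call in 14; this pair was itself counted. In the case of one more pair from this class, take the difference as it stands in electronic energy and use that value in the zero-point-corrected energy: eight pairs out of ten stay within 0.4 kcal/mol; in 360 of the 374 ranked pairs the lower member stays the same; for a single reaction energy the median shift is 4.8 kcal/mol, two times the difference's 0.2 kcal/mol or more; the counts compare one setting with the other and give no verdict on the harmonic treatment. In this pair the difference changes by 0.6 kcal/mol, outside the rule's 0.4 kcal/mol; in electronic energy as in the zero-point-corrected energy, the lower reaction energy belongs to the cyclopropyl member.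

How often such an estimate holds was counted on some computed cases of the class; for further cases it may hold less often.

A basis as small as def2-SVP describes oxidised sulfur poorly. B3LYP-D3(BJ)/def2-SVP puts the electronic reaction energies too low: on the same geometries ωB97M-V/def2-TZVP gives -35.2 kcal/mol for the cyclopropyl member and -31.1 kcal/mol for the isopropoxy member.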